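Note to self: start with the groups on the reacting atoms in `C[C@H:4](C=O)[CH2:8][N+:7](C)(C)[O-:3]>>C[C:4](C=O)=[CH2:8].C[N:7](C)[OH:3]`.

As drawn, from left to right, this step is a Cope elimination.

C4 is a stereocentre bearing H4, a methyl group, a formyl group and the methylene carbon C8. Next door, C8 is bonded to N7, which carries a positive formal charge, two methyl groups and O3; O3 carries a negative formal charge. Watch the hydrogen: H4-C4 breaks and H4-O3 forms. C8-N7 breaks too, and C4-C8 rises to a double bond. New in `[CH2:8]=[C:4](C)C=O` is that double bond, with C4 bearing the methyl and formyl groups and C8 a methylene end. In `C[N:7](C)[OH:3]`, O3 bears the former H4 and N7 is neutral.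

Gas phase, electronic energies, barriers from the reactant at its lowest located minimum; the geometries come from B3LYP-D3(BJ)/def2-SVP.

8.7 kcal/mol at B3LYP-D3(BJ)/def2-SVP, 10.2 kcal/mol at B3LYP-D3(BJ)/def2-TZVP: this step's barrier moves by +1.5 kcal/mol between the two.

In its class the 81 steps computed alike have a median move of +2.8 kcal/mol; eight of ten are found in the span from +1.5 kcal/mol to +3.7 kcal/mol: this step lies at the lower edge of that span.

For a next step of this class computed alike, add the class's median to its barrier at B3LYP-D3(BJ)/def2-SVP and allow 1.3 kcal/mol either way for the barrier at B3LYP-D3(BJ)/def2-TZVP: no fewer than eight of ten counted steps lay within the allowance.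

This step's own barriers, 8.7 kcal/mol at B3LYP-D3(BJ)/def2-SVP and 10.2 kcal/mol at B3LYP-D3(BJ)/def2-TZVP, differ by 1.5 kcal/mol; counting the median in, the sum is 11.5 kcal/mol, the distance 1.3 kcal/mol: within the allowance.

This step is itself among the 81 steps counted.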